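What could the forecaster see, and what could it not? It had the drawn structures and the list of changing bonds, and it had no energy and no length from the calculation. The reaction, then: `[CH:6]#[N+:2][CH2-:9].C[C:3](C)=[CH:4]Oc1ccccc1>>C[C:3]1(C)[CH2:9][N:2]=[CH:6][C@@H:4]1Oc1ccccc1`. As drawn, from left to right, this step is a 1,3-dipolar cycloaddition of a nitrile ylide to an alkene. Partner A is `[CH:6]#[N+:2][CH2-:9]`, which bears N2, C6 and C9, and partner B is `C[C:3](C)=[CH:4]Oc1ccccc1`, which bears C3 and C4. Reading the drawing, N2 stands between C6 and C9 in the three-atom piece. C3 carries two methyl groups, and C4 carries the phenoxy group. The bonds C6-C4 and C9-C3 form. The product as drawn holds a five-membered ring.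

What could be reasoned from this alone? The forecaster reasoned that a nucleophilic dipole would be ill matched with an electron-rich alkene. The interaction should be weaker than with an electron-poor alkene. The two methyl groups on C3 should raise the barrier somewhat. The forecaster guessed a figure for the barrier on these grounds of match and substitution. The forecaster expected the two methyl groups to hinder C9 on its way to C3. It reasoned that C6-C4 would be the shorter, more advanced bond. The forecaster expected C9-C3 to stay considerably longer. The forecaster also reasoned that a strongly exothermic step should have an early transition state, with both forming bonds still long.

Each of these claims needs testing, and the barrier comes first. Any figure needs a convention: unless something else is named, barriers are counted from the separated molecules and given in electronic energy, in the gas phase, at ωB97M-V/def2-TZVP//B3LYP-D3(BJ)/def2-SVP. A preliminary figure from the calculation is an 8.5 kcal/mol barrier at B3LYP-D3(BJ)/def2-SVP in the gas phase, in electronic energy, above the separated molecules. The figure to test is an 11.9 kcal/mol barrier at ωB97M-V/def2-TZVP//B3LYP-D3(BJ)/def2-SVP in the gas phase, in electronic energy, above the separated molecules. The blind forecast of 13.0 kcal/mol for the barrier in electronic energy above the separated molecules at ωB97M-V/def2-TZVP//B3LYP-D3(BJ)/def2-SVP in the gas phase turned out 1.1 kcal/mol too high, which counts as a hit.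

What lies at the far end of the path? The two sides are separated by a reaction energy of -72.2 kcal/mol at ωB97M-V/def2-TZVP//B3LYP-D3(BJ)/def2-SVP in the gas phase, in electronic energy, between the separate, relaxed molecules of the two sides.

A barrier is one number, so what stands behind it? One part is the price of bending each molecule into its shape at the transition state. The electronic distortion energy of partner B at B3LYP-D3(BJ)/def2-SVP in the gas phase, 9.4 kcal/mol, is smaller than that of partner A, 13.7 kcal/mol. Opposite that price the calculation places an electronic interaction energy of -14.7 kcal/mol between the two distorted partners at the transition state at B3LYP-D3(BJ)/def2-SVP in the gas phase.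

And the frontier orbitals, in both directions of donation? The gap from the HOMO of partner A to the LUMO of partner B at B3LYP-D3(BJ)/def2-SVP, 5.5 eV, and the gap from the HOMO of partner B to the LUMO of partner A at B3LYP-D3(BJ)/def2-SVP, 5.4 eV, are about the same.

Does the path pause anywhere between its two ends? The path has a single stage.

So everything hangs on one structure, and its geometry has to be inspected bond by bond. The optimised structure has C6-C4 at 2.48 Å at the transition state. The forecast of 2.25 Å for C6-C4 turned out 0.23 Å too short. On the other forming bond, the same structure has C9-C3 at 2.35 Å. The forecast of 2.60 Å for C9-C3 turned out 0.25 Å too long. Side by side, C9-C3 at the transition state, 2.35 Å, is shorter than C6-C4, 2.48 Å. For scale, the calculation has C6-C4 at 1.52 Å at the product end of the path and C9-C3 at 1.55 Å.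

How much bond is present at these distances? A second measure comes in here: by bond order is meant the Wiberg bond order in the IAO basis, by charge the IAO charge, at B3LYP-D3(BJ)/def2-SVP. In the same structure the calculation shows C6-C4 with a bond order of 0.24 at the transition state and C9-C3 with a bond order of 0.27. Of the bonds present from the start, it shows C4-C3 with a bond order of 1.54 and N2-C9 with a bond order of 1.44.

How far along the way does this put the new bonds? C6-C4 has covered 25% of the way to its product bond order, and C9-C3 has covered 28% of the way to its product bond order. At the transition state, C9-C3 and C6-C4 are about equally far along. The two forming bonds have made 27% of their change in bond order on average at the transition state. The blind forecast that the transition state would be early holds: the transition state is early.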